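Question: when `CC(=O)[N-:2][N+:7](C)=[CH2:5]` adds to the alkyne `Fc1cc(F)cc([C:1]#[CH:9])c1`, which orientation of the alkyne gives the smaller barrier, and what distinguishes the two transition states?

Both paths start from these same two molecules, and in both two new bonds form, one from C5 and one from N2, each to a carbon of the alkyne. In both, C5-N7 drops to a single bond and C1-C9 drops from a triple to a double bond. Both products hold a five-membered ring. The alkyne carbons are not alike: C1 bears the difluorophenyl ring and C9 bears a hydrogen. The paths differ in which of these carbons meets which end of the other molecule. On the substituted carbon at nitrogen path, drawn as `CC(=O)[N-:2][N+:7](C)=[CH2:5].Fc1cc(F)cc([C:1]#[CH:9])c1>>CC(=O)[N:2]1[N:7](C)[CH2:5][CH:9]=[C:1]1c1cc(F)cc(F)c1`, C5-C9 forms and N2-C1 forms, and the product is `CC(=O)N1C(c2cc(F)cc(F)c2)=CCN1C`. On the substituted carbon at carbon path, drawn as `CC(=O)[N-:2][N+:7](C)=[CH2:5].Fc1cc(F)cc([C:1]#[CH:9])c1>>CC(=O)[N:2]1[N:7](C)[CH2:5][C:1](c2cc(F)cc(F)c2)=[CH:9]1`, C5-C1 forms and N2-C9 forms, and the product is `CC(=O)[N:2]1[CH:9]=[C:1](c2cc(F)cc(F)c2)[CH2:5][N:7]1C`. The names of the paths say where the substituted carbon C1 ends up: bonded to N2 on the one, to C5 on the other.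

Throughout this answer, bond orders are Wiberg bond orders in the IAO basis and charges are IAO charges, at B3LYP-D3(BJ)/def2-SVP. Three things are open. How far have the new bonds come at each transition state? What barrier does each path have? And what differs between the two transition states?

Start with the geometries of the two saddle points. One optimised structure shows lengths of 2.09 Å for C5-C9 and 2.65 Å for N2-C1 at the transition state of the substituted carbon at nitrogen path, and the other shows lengths of 2.39 Å for C5-C1 and 2.14 Å for N2-C9 at the transition state of the substituted carbon at carbon path.

Next come the energies. Unless something else is named, barriers are counted from the separated molecules and given in electronic energy, in the gas phase, at ωB97M-V/def2-TZVP//B3LYP-D3(BJ)/def2-SVP. Side by side, from the substituted carbon at nitrogen path to the substituted carbon at carbon path the barrier in electronic energy above the separated molecules at ωB97M-V/def2-TZVP//B3LYP-D3(BJ)/def2-SVP in the gas phase goes up by 2.9 kcal/mol, from 9.2 kcal/mol to 12.1 kcal/mol. The substituted carbon at nitrogen path is favoured over the substituted carbon at carbon path, of the paths computed. For the same two transition states, the barrier in electronic energy above the separated molecules at B3LYP-D3(BJ)/def2-SVP in the gas phase on the substituted carbon at carbon path, 7.1 kcal/mol, is higher than that on the substituted carbon at nitrogen path, 3.3 kcal/mol. The two products can be set beside each other as well: the reaction energy in electronic energy between the separate, relaxed molecules of the two sides at ωB97M-V/def2-TZVP//B3LYP-D3(BJ)/def2-SVP in the gas phase on the substituted carbon at carbon path, -64.9 kcal/mol, is lower than that on the substituted carbon at nitrogen path, -62.7 kcal/mol.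

What then separates the two transition states, beginning with their place on the path and the progress of the new bonds? The transition state is early in both paths, and C5-C9 is further along than N2-C1 at the transition state of the substituted carbon at nitrogen path.

Next, the charges on the reacting atoms. The three carbons among them carry -0.17 e on C5 at the transition state of the substituted carbon at nitrogen path, -0.22 e on C9 and -0.01 e on C1. The carbons on the other path carry -0.15 e on C5 at the transition state of the substituted carbon at carbon path, -0.10 e on C1 and -0.15 e on C9. Formally, N2 carries the negative charge in the drawn reactant. At the saddle points, the charge on N2 at the transition state of the substituted carbon at nitrogen path, -0.35 e, is more negative than that at the transition state of the substituted carbon at carbon path, -0.29 e.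

Does the charge on N2 at the transition state go along with the barrier here?

In this pair the lower barrier in electronic energy above the separated molecules at ωB97M-V/def2-TZVP//B3LYP-D3(BJ)/def2-SVP in the gas phase goes with the more negative charge on N2 at the transition state.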